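In `OC[C:9]([S:2][CH2:5][CH:6]=[CH2:7])=[CH2:1]>>OC[C:9](=[S:2])[CH2:1][CH2:7][CH:6]=[CH2:5]` the bond to be made is C1-C7 and the bond to be broken is S2-C5. The reactant `[CH2:7]=[CH:6][CH2:5][S:2][C:9](=[CH2:1])CO` is a sulfide. S2 carries two carbons: C5, the methylene carbon of an allyl group, and C9, a carbon doubly bonded to the methylene end C1. C9 also bears the hydroxymethyl group. Read along the bonds, the reacting atoms make an open chain of six: C1, C9, S2, C5, C6, C7. A carbon-carbon double bond stands at each end of this chain, C1 to C9 at one end and C6 to C7 at the other, and S2-C5 is the bond at its centre. C1 and C7, both methylene carbons, are the two chain ends, and they are the atoms that have to meet.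

The product `[CH2:5]=[CH:6][CH2:7][CH2:1][C:9](=[S:2])CO` is a thioketone with the hydroxymethyl group still on C9. Reading from the reactant to the product, C9-S2 rises to a double bond, and C1-C9 drops to a single bond. On the allyl side, C5-C6 rises to a double bond and C6-C7 drops to a single bond. The allyl unit thus changes both its partner and its point of attachment: it is held to sulfur through C5 in the reactant and to carbon through C7 in the product, and C5 becomes the methylene end of a terminal alkene. S2 starts with two single bonds to carbon and finishes with one double bond to C9. Neither the hydroxymethyl group nor its oxygen takes part in any of these bond changes. At the saddle point the six reacting atoms form a ring, and the shape of that ring is a chair. Reactant and product as drawn are both open-chain molecules.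

No structure was relaxed in a solvent: each number there rests on single points at the gas-phase geometries and is set against the gas phase; energies are electronic, at B3LYP-D3(BJ)/def2-SVP, the barrier counted from the minimum at the reactant end of the path; 0.5 kcal/mol or less counts as about the same. The calculation gives this step a barrier of 16.3 kcal/mol in the gas phase. With the conductor-like model, acetonitrile lowers the barrier by 0.5 kcal/mol; toluene lowers it by 0.2 kcal/mol: both count as about the same as in the gas phase. With SMD, acetonitrile lowers the barrier by 0.8 kcal/mol; toluene lowers it by 0.6 kcal/mol. For each solvent the two continuum models, the conductor-like one and SMD, give barriers within 0.5 kcal/mol of each other. The charges are IAO charges. The labelled atoms are C1, C9, S2, C5, C6 and C7, the six atoms of the chain as drawn, and at them C1-C7 forms, S2-C5 breaks, C9-S2 and C5-C6 rise to double bonds, and C1-C9 and C6-C7 drop to single bonds. At the transition state the labelled atoms bear 0.14 e less charge, signs aside, than at the reactant end of the path. Of every 100 steps computed alike whose labelled atoms bear over 0.10 e less charge, signs aside, at the transition state, acetonitrile in the conductor-like model lowers the barrier in 31, leaves it about the same in 36 and raises it in 33: this step is one of the 36 with about the same barrier; in SMD acetonitrile lowers this step's barrier.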